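Here is the step on the board, and your task is to read the atoms around the changing bonds: `C[C:2]1(C)[S:4][CH:5]=[CH:9][CH:3]=[C:8]1c1cccc(F)c1>>C[C:2](C)=[C:8](c1cccc(F)c1)/[CH:3]=[CH:9]\[CH:5]=[S:4]`. On the left you have a six-membered ring of five carbons and one sulfur. What sits on C2? Two methyl groups, and C2 carries no hydrogen. Its ring neighbours are S4 and C8. C8 holds a phenyl ring with a fluorine in the meta position, and a double bond joins it to C3. C3, C9 and C5 each carry one hydrogen, and C5 is the ring atom bonded to S4.

Now compare the two sides. S4-C2 breaks, and the six-membered ring is open on the right-hand side. S4-C5 rises to a double bond, C2-C8 rises to a double bond and C3-C9 rises to a double bond. C8-C3 drops to a single bond, and C9-C5 drops to a single bond. The step drawn here, read from left to right, is a six-electron ring opening of a 2H-thiopyran, in which the bond from sulfur to the saturated ring carbon breaks, to an open-chain thiocarbonyl compound with a cis middle double bond.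

The saddle point of this step and the minima on both sides were optimised at B3LYP-D3(BJ)/def2-SVP. Every other level you meet today is a single point on those structures. So what is open? How high is the barrier at each level, and how far apart do the levels put it for this one saddle point? And what reaction energy does each level give? Barriers are counted from the reactant at its lowest located minimum; unless something else is named they are given in electronic energy, in the gas phase, at B3LYP-D3(BJ)/def2-SVP.

Take the shifts before the barriers. Begin with one functional and a second basis set. In electronic energy in the gas phase, the change from B3LYP-D3(BJ)/def2-SVP to B3LYP-D3(BJ)/def2-TZVP//B3LYP-D3(BJ)/def2-SVP moves the barrier, counted from the reactant at its lowest located minimum, by 0.3 kcal/mol, which counts as about the same. Next comes a level with another functional and that second basis set. In electronic energy in the gas phase, the change from B3LYP-D3(BJ)/def2-SVP to ωB97M-V/def2-TZVP//B3LYP-D3(BJ)/def2-SVP raises the barrier, counted from the reactant at its lowest located minimum, by 8.1 kcal/mol. The last level has a third functional, again with that second basis set. In electronic energy in the gas phase, the change from B3LYP-D3(BJ)/def2-SVP to ωB97X-D/def2-TZVP//B3LYP-D3(BJ)/def2-SVP raises the barrier, counted from the reactant at its lowest located minimum, by 6.9 kcal/mol.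

And the barriers themselves, how high are they? Keeping the structures of the saddle point and of the minima on both sides as B3LYP-D3(BJ)/def2-SVP gave them, the barrier in electronic energy above the reactant at its lowest located minimum in the gas phase is 22.7 kcal/mol at B3LYP-D3(BJ)/def2-SVP, 23.0 kcal/mol at B3LYP-D3(BJ)/def2-TZVP, 30.8 kcal/mol at ωB97M-V/def2-TZVP and 29.6 kcal/mol at ωB97X-D/def2-TZVP.

Now turn to the other end of the path, the open-chain product with its thiocarbonyl group. What does the ring opening come to in energy? The step carries a reaction energy of 15.7 kcal/mol in electronic energy between the reactant and the product, each at its lowest located minimum at B3LYP-D3(BJ)/def2-SVP in the gas phase. Beside that figure stands a reaction energy of 14.4 kcal/mol in electronic energy between the reactant and the product, each at its lowest located minimum at B3LYP-D3(BJ)/def2-TZVP//B3LYP-D3(BJ)/def2-SVP in the gas phase. Next you have a reaction energy of 19.2 kcal/mol in electronic energy between the reactant and the product, each at its lowest located minimum at ωB97M-V/def2-TZVP//B3LYP-D3(BJ)/def2-SVP in the gas phase. The last entry for this ring opening is a reaction energy of 17.1 kcal/mol in electronic energy between the reactant and the product, each at its lowest located minimum at ωB97X-D/def2-TZVP//B3LYP-D3(BJ)/def2-SVP in the gas phase.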